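The forecaster thought that a carbene carbon carrying two chlorine atoms would be electrophilic, and that electron density from the triple bond would flow into its empty p orbital. As drawn, from left to right, this step is an addition of a singlet carbene to an alkyne (a cyclopropene forms). Partner A is `[Cl:1][C:4][Cl:8]`, which bears Cl1, C4 and Cl8, and partner B is `[CH:3]#[C:9]COC(F)(F)F`, which bears C3 and C9. In partner B the triple bond joins C3, the terminal carbon with its hydrogen, to C9, the internal carbon. C9 carries a methylene group, and that methylene is linked through oxygen to the trifluoromethyl group. In partner A, C4 holds Cl1 and Cl8, and both chlorine atoms stay on C4 in the drawn product. The drawn product holds a three-membered ring. Two bonds form, C4-C3 and C4-C9, and no bond is marked to break. The methylene group, the oxygen and the trifluoromethyl group appear unchanged on both sides.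

The forecaster expected donation from the triple bond to be the main interaction at the transition state. It reasoned that the trifluoromethyl group on the oxygen would withdraw density through the methylene. The triple bond should then be a weaker donor than that of a simple alkyl alkyne, and that should raise the barrier. The forecaster argued that alkynes in general are poorer partners for this carbene than alkenes. The forecaster concluded that the step should have a real barrier, one that a plain alkyl alkyne would undercut. The approach was expected to be unsymmetrical. The forecaster reasoned that C4 would lean toward C3, the terminal carbon and the least hindered end. Attack there should place developing positive character on the internal carbon C9, and the alkyl branch on C9 should stabilise it. C4-C3 should therefore be the shorter and more formed bond at the transition state, while C4-C9 should lag behind it. The forecaster judged that both bonds would still be long at that point and that the triple bond would be barely stretched. From that picture an early transition state was expected.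

The optimised saddle point has C4-C3 at 2.60 Å at the transition state. The forecast of 2.20 Å for C4-C3 is 0.40 Å shorter than the calculated value. The other ring bond comes in with C4-C9 at 2.11 Å. The forecast of 2.60 Å for C4-C9 is 0.49 Å longer than the calculated value. C4-C9 at the transition state, 2.11 Å, is shorter than C4-C3, 2.60 Å. For comparison, the finished ring has C4-C3 at 1.46 Å at the product end of the path and C4-C9 at 1.46 Å.

The bond orders are of Wiberg's kind, in the IAO basis and the charges are IAO charges, at B3LYP-D3(BJ)/def2-SVP. For the two ring bonds, the bond order of C4-C3 at the transition state, 0.28, and that of C4-C9, 0.31, are about the same. The drawn triple bond has a C3-C9 bond order of 2.56 at the transition state, and the bonds to chlorine show a Cl1-C4 bond order of 1.20 and a C4-Cl8 bond order of 1.21. C4-C3 has covered 26% of the way to its product bond order, and C4-C9 has covered 30% of the way to its product bond order. At the transition state, C4-C9 and C4-C3 are about equally far along. On average the two forming bonds stand at 28% of their change in bond order at the transition state. The blind forecast that the transition state would be early holds: this is an early transition state. The path runs in one stage.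

Energies come next. Unless something else is named, an energy here is an electronic energy at M06-2X/def2-TZVP on geometries from B3LYP-D3(BJ)/def2-SVP in the gas phase, and a barrier is counted from the separated molecules. The frontier orbitals open this part: partner A has the HOMO of partner A at -7.1 eV at B3LYP-D3(BJ)/def2-SVP and the LUMO of partner A at -3.4 eV at B3LYP-D3(BJ)/def2-SVP. Partner B has the HOMO of partner B at -8.0 eV at B3LYP-D3(BJ)/def2-SVP and the LUMO of partner B at 0.0 eV at B3LYP-D3(BJ)/def2-SVP. The gap from the HOMO of partner B to the LUMO of partner A at B3LYP-D3(BJ)/def2-SVP, 4.6 eV, is smaller than the gap from the HOMO of partner A to the LUMO of partner B at B3LYP-D3(BJ)/def2-SVP, 7.1 eV. Reaching the saddle-point shape has its price for each partner: the electronic distortion energy of partner A at B3LYP-D3(BJ)/def2-SVP in the gas phase, 0.2 kcal/mol, is smaller than that of partner B, 4.4 kcal/mol. The contact itself brings an electronic interaction energy of -5.1 kcal/mol between the two distorted partners at the transition state at B3LYP-D3(BJ)/def2-SVP in the gas phase. For the whole step there is a reaction energy of -70.1 kcal/mol in electronic energy between the separate, relaxed molecules of the two sides at M06-2X/def2-TZVP//B3LYP-D3(BJ)/def2-SVP in the gas phase. The climb to the saddle point appears in the calculation as a barrier in electronic energy above the separated molecules at ωB97X-D/def2-TZVP//B3LYP-D3(BJ)/def2-SVP in the gas phase that comes to 6.3 kcal/mol. Last comes a barrier in electronic energy above the separated molecules at M06-2X/def2-TZVP//B3LYP-D3(BJ)/def2-SVP in the gas phase that comes to 4.3 kcal/mol. The blind forecast of 10.0 kcal/mol for the barrier in electronic energy above the separated molecules at M06-2X/def2-TZVP//B3LYP-D3(BJ)/def2-SVP in the gas phase lies 5.7 kcal/mol over the calculated value.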